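Both reactions join two aldehydes head to tail. In `[H]/N=C/[CH:5]=[O:6].C[CH:8]=[O:1]>>[H]/N=C/[CH:5]1[O:6][CH:8](C)[O:1]1` the partner `[H]/N=C/C=O` meets acetaldehyde, `CC=O`; in `C[CH:5]=[O:6].C[CH:8]=[O:1]>>C[C@@H:5]1[O:6][C@H:8](C)[O:1]1` acetaldehyde meets a second molecule of itself. The ring drawn in each product holds four atoms, two carbons and two oxygens in alternation.

Which bonds must change? C5-O1 forms and so does the bond between O6 and C8. The two carbonyl bonds, C5-O6 and C8-O1, each drop to a single bond.

Where does the one change sit? It stands directly on C5, an atom that takes up a new bond. One member carries a methyl group there. The other carries an iminomethyl group, trans at its carbon-nitrogen double bond, and this double bond stands next to the carbonyl group of C5 and O6.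

What would one make of this from the structures alone? The forecaster pictured a polarized ring closure in which one oxygen would attack the other carbonyl carbon while the second bond would trail. The forecaster reasoned that the barrier should then depend on how electrophilic the attacked carbon would be. It reasoned that the methyl group would push electron density toward C5 and should leave it a mediocre electrophile. The forecaster thought that the iminomethyl group would withdraw electrons and should ease the attack of O1 on C5. The forecaster argued, mistakenly, that the conjugated group could also spread negative charge moving onto O6; in fact the attack makes C5 saturated, which cuts O6 off from conjugation with that group. The forecaster expected the iminomethyl member to have the lower barrier.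

For the energies, what follows is electronic energy at ωB97M-V/def2-TZVP on geometries from B3LYP-D3(BJ)/def2-SVP in the gas phase wherever nothing else is named, with each barrier counted from the complex of the two partners. The blind forecast that the iminomethyl (trans) member would have the lower barrier does not hold: the barrier in electronic energy above the complex of the two partners at ωB97M-V/def2-TZVP//B3LYP-D3(BJ)/def2-SVP in the gas phase for the methyl member, 41.0 kcal/mol, is lower than that for the iminomethyl (trans) member, 43.5 kcal/mol. As to the size of the gap, the blind forecast of 4.0 kcal/mol for the gap by which the iminomethyl (trans) member would lie below the other, both barriers taken in electronic energy above the complex of the two partners at ωB97M-V/def2-TZVP//B3LYP-D3(BJ)/def2-SVP in the gas phase, came out 6.5 kcal/mol too large. Set side by side, the barrier in electronic energy above the complex of the two partners at ωB97M-V/def2-TZVP//B3LYP-D3(BJ)/def2-SVP in the gas phase of the iminomethyl (trans) member lies 2.5 kcal/mol above that of the methyl member.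

What does each transition state look like? In both, the reacting atoms form a ring of four atoms, and the transition state is central in both members. Here charges are IAO charges and bond orders are Wiberg bond orders in the IAO basis, at B3LYP-D3(BJ)/def2-SVP.

How evenly do the bonds change? The calculation finds a synchronicity of 1.00 at the transition state of the methyl member, and at the transition state of the methyl member, C5-O1 and O6-C8 are about equally far along. The forecaster's guess that the second bond would trail does not hold for this member. The other saddle point shows a synchronicity of 0.95 at the transition state of the iminomethyl (trans) member.

What charge sits on the substituted carbon? In the computed structures the charge on C5 at the transition state of the iminomethyl (trans) member, 0.30 e, is more negative than that at the transition state of the methyl member, 0.34 e. Its new bonding partner is O1, and there the charge on O1 at the transition state of the iminomethyl (trans) member, -0.47 e, is more positive than that at the transition state of the methyl member, -0.50 e. For the remaining quantities, the two members are about the same in the mean share of their change in bond order that the two forming bonds have made, the charge on O6 and the charge on C8, all at the transition state.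

Where does each step end? According to the calculation, the reaction energy in electronic energy between the minima at the two ends of the path at ωB97M-V/def2-TZVP//B3LYP-D3(BJ)/def2-SVP in the gas phase for the iminomethyl (trans) member, 5.2 kcal/mol, is higher than that for the methyl member, 3.4 kcal/mol.

How do the barriers stand at the level of the geometries themselves? The methyl member has a 44.3 kcal/mol barrier in electronic energy above the complex of the two partners at B3LYP-D3(BJ)/def2-SVP in the gas phase for the methyl member. The iminomethyl (trans) member has a 46.9 kcal/mol barrier in electronic energy above the complex of the two partners at B3LYP-D3(BJ)/def2-SVP in the gas phase for the iminomethyl (trans) member.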